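The bonds to be made and broken can be read from the drawing `CC(=O)OC[N+:1]([BH3-:7])=[C:5](C)C>>CC(=O)OC[N:1]([BH2:7])[CH:5](C)C`: H7-C5 forms and B7-H7 breaks.

As drawn, from left to right, this step is a hydride shift from boron to carbon in the Lewis adduct of a borane and an imine. The step starts from the Lewis adduct of the borane and the imine, and the B-N bond stays; the saddle point and the path are computed here for that adduct alone, in the gas phase.

What is the reactant? It is one molecule, `[BH3-:7][N+:1](COC(C)=O)=[C:5](C)C`, in which boron B7 is bonded to nitrogen N1. B7 bears three hydrogens, H7 among them, and a formal negative charge. N1 bears the formal positive charge and has three neighbours: B7, C5 through a double bond, and a methylene carbon.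

What sits at the reacting atoms beyond these bonds? C5, the imine carbon, bears two methyl groups. The methylene carbon on N1 is bonded to the single-bonded oxygen of an acetate ester group.

Which bonds change? H7 is bonded to B7 on the left of the arrow and to C5 on the right. C5-N1 drops to a single bond.

What is new in the product? In `[BH2:7][N:1](COC(C)=O)[CH:5](C)C`, C5 bears the former H7 and has four single bonds. B7 bears two hydrogens, and neither B7 nor N1 carries a formal charge.

One level throughout, B3LYP-D3(BJ)/def2-SVP, gas phase, geometries and harmonic frequencies included; in this class one molecule passes through the saddle point; each barrier is taken from the reactant at its lowest located minimum. A barrier with zero-point energy is the electronic barrier plus the change in the energy that vibrations retain at absolute zero. -1.2 kcal/mol: that is the correction of this step, whose barrier is 25.3 kcal/mol in electronic energy and 24.1 kcal/mol with zero-point energy. The median of the corrections over 108 counted steps of this class is -1.4 kcal/mol; between -1.7 kcal/mol and -0.9 kcal/mol lie four of five; the step told here lies inside that range. The class's lesson for a further step: electronic barrier less 1.4 kcal/mol for the barrier with zero-point energy; a margin of 0.5 kcal/mol covered at least four in five counted steps. For this step the median correction gives 23.9 kcal/mol, the computed barrier 24.1 kcal/mol: a gap of 0.2 kcal/mol, inside the margin.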